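Let us read the groups around the reacting atoms off the board: `c1cc[n:7]cc1.C=CC[CH2:6][Cl:4]>>C=CC[CH2:6][n+:7]1ccccc1.[Cl-:4]`. On the left, N7 is the ring nitrogen of `c1cc[n:7]cc1`, a six-membered ring with a ring carbon on each side of N7. In `C=CC[CH2:6][Cl:4]`, C6 carries Cl4 and a methylene group, and the double bond at the end of the chain stands on that methylene. On the right, N7 carries a formal positive charge and Cl4 stands alone as chloride. Two bonds are on the board: N7-C6 forms and C6-Cl4 breaks. As drawn, from left to right, this step is a Menshutkin-type alkylation of an azine at nitrogen by an alkyl halide.

Now to what one would expect from these structures. The forecaster judged pyridine a moderate nucleophile. It judged chloride an adequate leaving group from an unactivated primary carbon. The forecaster argued that the unbranched chain would favour backside attack at C6. The forecaster reasoned from a neutral nucleophile and a primary chloride to a figure for the barrier. It reasoned that N7 would have to be fairly well bonded to C6 before Cl4 could leave. The forecaster concluded that the transition state should lie near the midpoint. The forecaster expected N7-C6 to change before C6-Cl4. It pictured one continuous stage through a single transition state, and it expected no intermediate.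

Now we walk the path from the reactant end. Barriers are counted from the complex of the two partners; unless something else is named they are given in electronic energy, in a conductor-like polarizable continuum model of acetonitrile, at B3LYP-D3(BJ)/ma-def2-SVP (with p functions on hydrogen); the geometries were optimised in that medium too. By bond order is meant the Wiberg bond order in the IAO basis. We keep our eyes on N7, C6 and Cl4: at 25% of the stretch of the path in which the bonds change the electronic energy at B3LYP-D3(BJ)/ma-def2-SVP (with p functions on hydrogen) in a conductor-like polarizable continuum model of acetonitrile is 13.6 kcal/mol above the complex of the two partners, with N7-C6 at 2.39 Å (bond order 0.14), C6-Cl4 at 2.16 Å (0.67).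

Where does the transition state lie? The transition state comes at 40% of the stretch of the path in which the bonds change. The blind forecast that the transition state would be central does not hold: judged by how far the bond changes have come at the transition state, 39% on average (under 40% early, over 60% late), the transition state is early; the per cent of the stretch says where it lies on the way, which is another measure.

How high is the transition state above the complex? The calculation gives a barrier in electronic energy above the complex of the two partners at ωB97M-V/def2-TZVP//B3LYP-D3(BJ)/ma-def2-SVP (with p functions on hydrogen) in a conductor-like polarizable continuum model of acetonitrile that comes to 21.9 kcal/mol. Next to it stands a barrier in electronic energy above the complex of the two partners at B3LYP-D3(BJ)/ma-def2-SVP (with p functions on hydrogen) in a conductor-like polarizable continuum model of acetonitrile that comes to 15.4 kcal/mol. The blind forecast of 25.0 kcal/mol for the barrier in electronic energy above the complex of the two partners at B3LYP-D3(BJ)/ma-def2-SVP (with p functions on hydrogen) in a conductor-like polarizable continuum model of acetonitrile came out 9.6 kcal/mol too high.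

Do N7-C6 and C6-Cl4 change together or one after the other? N7-C6 reaches half of its change at 57% of the stretch of the path in which the bonds change, and C6-Cl4 reaches half of its change at 41% of that stretch. The blind forecast that N7-C6 would change before C6-Cl4 along the path is one that the numbers lean against: they put C6-Cl4 ahead, though not by enough on every measure for a firm call. Concerning the shape of the path, the forecast that the path would run in one stage holds: the path has a single stage.

We turn back to N7-C6 and C6-Cl4: at 97% of the stretch of the path in which the bonds change the electronic energy at B3LYP-D3(BJ)/ma-def2-SVP (with p functions on hydrogen) in a conductor-like polarizable continuum model of acetonitrile is 10.1 kcal/mol below the complex of the two partners, with N7-C6 at 1.65 Å (bond order 0.84), C6-Cl4 at 2.89 Å (0.04). At 97% of that stretch the path is not yet at its end: the energy there lies 14.9 kcal/mol above the minimum at the product end of the path. The step as a whole comes out with a reaction energy of -25.0 kcal/mol in electronic energy between the minima at the two ends of the path at B3LYP-D3(BJ)/ma-def2-SVP (with p functions on hydrogen) in a conductor-like polarizable continuum model of acetonitrile. This step's reaction energy is better taken from ωB97M-V/def2-TZVP, which on the same geometries gives -17.2 kcal/mol.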